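Which bonds have to be made and broken in `O=S(=O)(c1nc(c(N(C(COc2ccc(Cl)cc2C(c2cc(cc(c2)C)C#N)=O)=O)C[CH:6]=[CH2:5])[c:4]c1)C)N>>c12c(nc(S(N)(=O)=O)c[c:4]2[CH2:5][CH:6]CN1C(=O)COc1c(cc(Cl)cc1)C(c1cc(C#N)cc(c1)C)=O)C`? Read the two sides and you need one new bond, C5-C4, and nothing breaks outright. C5-C6 is drawn double in the reactant and becomes a single bond in the product. The drawing shows a six-membered ring closure by an aryl radical onto an allyl group. Now look at what surrounds the reacting atoms. C4 is the ring carbon that carries the unpaired electron in the reactant, and its neighbour on one side bears the amide nitrogen. That nitrogen holds the allyl group: a methylene, then C6, then the terminal carbon C5. What about the rest of that ring? It bears a methyl group and a sulfonamide group, and neither stands next to C4. In the product the unpaired electron sits on C6.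

What do you ask of the transition state? How close are C5 and C4 there, and how far has C5-C6 stretched? The calculation returns C5-C4 measuring 2.30 Å at the transition state and a C5-C6 distance of 1.35 Å in the transition state. Now compare the two sides of the step: you have a C5-C6 distance of 1.33 Å at the reactant end of the path and a C5-C6 distance of 1.49 Å at the product end of the path. For the ring bond, the optimised structure shows C5-C4 of length 1.51 Å at the product end of the path.

How high is the climb? For the energies, note that gas-phase electronic energy is meant, measured from the minimum at the start of the path. OrbMol v2 (a neural network potential) yielded geometries and energies. The step has a barrier of 5.1 kcal/mol. And where does it finish? Here you have a -39.0 kcal/mol reaction energy from the first minimum to the last. The path started from a single starting conformer. The potential was fitted to ωB97M-V with def2-TZVPD.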